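How high is the barrier in each of these molecules? I turn to the drawings first. Here is molecule A: `Clc1c(-n2c(=O)c[cH:2][c:7]3[c:6]([n+:3]([O-])ccc23)-[c:8]2[cH:5]cc(F)c[c:1]2F)c(ccc1)Cl`. Here is molecule B: `FC(c1cc2[c:13]([n:11]([c:19]([nH]2)=[O:15])-[c:9]2[cH:12]c(cc[c:17]2[OH:10])Cl)[cH:16]c1)(F)F`.

I look for the moving part. In each drawing a single bond links a benzene ring to a fused ring system. The step, each time, is a biaryl-type turn through the plane. That much is alike. The fused end of the axis differs. In molecule A, C6-C8 joins carbon to carbon, and C6 sits in a six-membered ring. In molecule B, N11-C9 joins nitrogen to carbon, and N11 sits in a five-membered ring. The neural network potential OrbMol v2 provided both energies and geometries.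

I take molecule A first. Its fused part holds two six-membered rings. One ring contains N3 and C6. The other holds a carbonyl and a second nitrogen, and that nitrogen carries a phenyl ring with two chlorines. The benzene ring on C6 carries two fluorines. Around C6-C8 of molecule A, C1 bears a fluorine, C5 bears a hydrogen, C7 belongs to a fused ring and N3 bears an N-oxide oxygen. I pair these neighbours across the axis. At the top of the barrier C7 of molecule A faces C5 and N3 faces C1. The angle between the two ring planes of molecule A is about 70° in the starting form, 5° at the top of the barrier and about 70° in the final form. At the top of the barrier, where C7 of molecule A meets C5, H2···H5 is down to 1.93 Å. The potential mimics ωB97M-V/def2-TZVPD. Now I turn to the energy. Numbers mean gas-phase electronic energy, counted from the first minimum. The calculation yields a 27.5 kcal/mol barrier for molecule A. A single starting conformer stands behind each barrier. The end of molecule A lies at 0.0 kcal/mol against the start, which counts as level.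

Now I take molecule B. Its fused part is a benzene ring joined to a five-membered ring. That five-membered ring holds two nitrogens with C19 between them. One nitrogen carries a hydrogen, and the other is N11. The fused benzene ring carries a trifluoromethyl group. The ring on N11 carries a chlorine. Next to the axis of molecule B, C13 belongs to a fused ring, C19 bears a carbonyl oxygen, C17 bears a hydroxy group and C12 bears a hydrogen. Again I pair the neighbours. At the top of the barrier C13 of molecule B faces C12 and C19 faces C17. The dihedral angle C13-N11-C9-C17 of molecule B is 174° at the top of the barrier. In the starting form the twist of one ring against the other of molecule B is about 45°, at the top of the barrier 3°, in the final form about 45°. Where C13 of molecule B passes C12, the nearest approach is H16···H12 at 1.62 Å. On the edge where C19 of molecule B faces C17, the closest contact at the top of the barrier is O15···H10 at 1.52 Å. In the starting form N11-C9 of molecule B is 1.42 Å, at the top of the barrier 1.46 Å, in the final form 1.42 Å. The angle C13-N11-C9 of molecule B goes from 126° in the starting form to 127° at the top of the barrier and to 126° in the final form. I also follow the hydroxy group on C17. A turn about C17-O10 of molecule B comes with the motion. Then I read the energy. The path has a barrier of 13.8 kcal/mol for molecule B. The end of molecule B lies at 0.0 kcal/mol against the start, which counts as level. A single way over the top was located per molecule, and others may exist.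

Which barrier is higher? Molecule A has the higher barrier, 13.7 kcal/mol above that of molecule B. I look back at both drawings and their different ring systems. These are different molecules, so a gap in barrier need not come from the axis alone.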